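`CC(=O)N[C:6](/[CH:8]=[CH:9]\[CH:2]=[CH2:7])=[CH2:1]`

The acetamido group sits on C6, and every other carbon of the reacting chain carries hydrogen alone, in `CC(=O)N[C:6](/[CH:8]=[CH:9]\[CH:2]=[CH2:7])=[CH2:1]>>CC(=O)N[C:6]1=[CH:8][CH:9]=[CH:2][CH2:7][CH2:1]1`.

The step drawn here, read from left to right, is a 6 pi electrocyclic ring closure.

What does the reactant consist of? The molecule `[CH2:7]=[CH:2]/[CH:9]=[CH:8]\[C:6](=[CH2:1])NC(C)=O` is an open chain of six carbons, running C1, C6, C8, C9, C2, C7. Three double bonds stand in it: C6-C1, C9-C8 and C7-C2. The single bonds C8-C6 and C2-C9 link them.

What sits at each carbon of that chain? C1 and C7 are the two methylene ends, each with two hydrogens. C8, C9 and C2 carry one hydrogen each. C6 carries no hydrogen; its third partner is the nitrogen of the acetamido group, and that nitrogen bears one hydrogen and the acetyl group. The two chain ends therefore differ in their neighbours: C1 is attached to the substituted carbon C6, and C7 is attached to C2, which bears a hydrogen. Across C9-C8 the drawing places C6 and C2 cis.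

Which bonds change? One bond forms and none breaks. C7-C1 forms between the two methylene ends. C2-C9 rises to a double bond, and C8-C6 rises to a double bond. C7-C2 drops to a single bond, C9-C8 drops to a single bond, and C6-C1 drops to a single bond. The acetamido group keeps its bonds as drawn, and every hydrogen stays on its carbon.

What is new in the product? The molecule `CC(=O)N[C:6]1=[CH:8][CH:9]=[CH:2][CH2:7][CH2:1]1` holds a ring of six carbons, closed by C7-C1, in which C1 and C7 are adjacent methylene carbons. The acetamido group now stands on a ring carbon of a double bond, C8-C6.

In this class one molecule passes through the saddle point; level, geometries and harmonic frequencies: B3LYP-D3(BJ)/def2-SVP; an ideal gas, 298.15 K, 1 atm; barriers count from the reactant at its lowest located minimum. Added here are the changes in zero-point energy and thermal enthalpy and the entropy term, which is minus the temperature times the change in entropy. A correction of -0.1 kcal/mol leads from 25.0 kcal/mol in electronic energy to 24.9 kcal/mol in free energy. 173 reactions counted for the class: a median correction of +0.8 kcal/mol, four in five between 0.0 kcal/mol and +1.3 kcal/mol; here it lies under that range. Among these reactions a correction of +0.8 kcal/mol brought the electronic barrier to the one in free energy, within a margin of 0.8 kcal/mol, in at least four cases in five. For this reaction the sum is 25.8 kcal/mol, the computed barrier 24.9 kcal/mol: a gap of 0.9 kcal/mol, outside the margin.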